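`C[N+:1](C)([C@@H:7](c1ccc(Br)cc1)[CH:3]=[CH2:4])[O-:9]`

In the reactant, the positively charged nitrogen N1 carries two methyl groups, the negatively charged oxygen O9 and the carbon C7. C7 bears a hydrogen, a para-bromophenyl ring and a vinyl group built from C3 and C4, with C4 as its methylene end. O9 and C4 share no bond in the reactant; they stand at the two ends of the chain O9, N1, C7, C3, C4. The reaction as drawn is `C[N+:1](C)([C@@H:7](c1ccc(Br)cc1)[CH:3]=[CH2:4])[O-:9]>>C[N:1](C)[O:9][CH2:4]/[CH:3]=[CH:7]\c1ccc(Br)cc1`. The step drawn here, read from left to right, is a [2,3]-Meisenheimer rearrangement of an allylic amine oxide.

Setting the two sides against each other, C4-O9 forms and C7-N1 breaks. C3-C7 rises to a double bond, and C4-C3 drops to a single bond. In the product, O9 links N1 to C4 and both formal charges are gone. C7 is now an alkene carbon that holds the aryl ring, and the aryl ring and C4 are drawn cis across the new double bond. The stereocentre drawn at C7 in the reactant has no counterpart in the product.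

How high does the saddle point between these two structures stand above the reactant? How far does that figure move when the energy method changes and the structures stay fixed? One saddle point can be quoted with several barrier numbers, each correct for its own method. For the figures that come next, barriers are counted from the reactant at its lowest located minimum; unless something else is named they are given in electronic energy, in the gas phase, at ωB97M-V/def2-TZVP//B3LYP-D3(BJ)/def2-SVP. In the calculation, the step has a barrier in electronic energy above the reactant at its lowest located minimum at ωB97M-V/def2-TZVP//B3LYP-D3(BJ)/def2-SVP in the gas phase that comes to 22.7 kcal/mol.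

Now the same structures under the other methods. Across the set, keeping the structures of the saddle point and of the minima on both sides as B3LYP-D3(BJ)/def2-SVP gave them, the barrier in electronic energy above the reactant at its lowest located minimum in the gas phase is 11.1 kcal/mol at B3LYP-D3(BJ)/def2-SVP, 13.4 kcal/mol at B3LYP/6-31G(d), 22.5 kcal/mol at M06-2X/6-31G(d), 16.0 kcal/mol at PBE0-D3(BJ)/def2-TZVP and 22.7 kcal/mol at ωB97M-V/def2-TZVP. Each of these figures can also be read against the method that supplied the geometries, and three such differences describe this saddle point. Going from B3LYP-D3(BJ)/def2-SVP to B3LYP/6-31G(d)//B3LYP-D3(BJ)/def2-SVP, in electronic energy in the gas phase, raises the barrier, counted from the reactant at its lowest located minimum, by 2.3 kcal/mol. Next, going from B3LYP-D3(BJ)/def2-SVP to PBE0-D3(BJ)/def2-TZVP//B3LYP-D3(BJ)/def2-SVP, in electronic energy in the gas phase, raises the barrier, counted from the reactant at its lowest located minimum, by 4.9 kcal/mol. Likewise, going from B3LYP-D3(BJ)/def2-SVP to M06-2X/6-31G(d)//B3LYP-D3(BJ)/def2-SVP, in electronic energy in the gas phase, raises the barrier, counted from the reactant at its lowest located minimum, by 11.4 kcal/mol.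

Where does the step lead? The path has a reaction energy in electronic energy between the minima at the two ends of the path at B3LYP-D3(BJ)/def2-SVP in the gas phase that comes to -18.0 kcal/mol. The step has a reaction energy in electronic energy between the minima at the two ends of the path at ωB97M-V/def2-TZVP//B3LYP-D3(BJ)/def2-SVP in the gas phase that comes to -14.8 kcal/mol.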